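Across `C=C[CH2:4][C:7](=[C:9]=O)[NH2:5]>>C=C[CH2:4][C:9](=O)[C-:7]=[NH2+:5]`, C4-C9 forms. C4-C7 breaks. Its class: steps of two public data sets, computed anew, in which bonds between the same elements form, break and change their order in the same pattern.

The reactant `C=C[CH2:4][C:7]([NH2:5])=[C:9]=O` is a ketene. C9 carries the oxygen through a double bond, is joined to C7 by a second double bond and has no other substituent. C7 is the substituted end of the ketene and carries two groups: an amino group through N5 and an allyl group through C4. N5 bears two hydrogens. C4 is a methylene carbon whose other neighbour is a vinyl group, and the carbon-carbon double bond of that vinyl group stands unchanged on both sides of the arrow. The reactant as drawn has no formal charges.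

The allyl group moves from C7 to the neighbouring C9, and C4 remains its point of attachment. N5 stays on C7 and the oxygen stays on C9, so neither heteroatom changes its carbon partner. Two further bonds change their order as drawn: C7-N5 rises to a double bond, and C7-C9 drops to a single bond. At the saddle point the reacting atoms C4, C7 and C9 form a three-membered ring, and C7-N5 lies outside that ring.

In the product `C=C[CH2:4][C:9](=O)[C-:7]=[NH2+:5]` the new bond is C4-C9, and C9 is now a carbonyl carbon standing between the allyl group and C7. C7 has no hydrogen and carries a formal negative charge. N5, with its two hydrogens, carries a formal positive charge, and the molecule as a whole is neutral.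

On geometries from B3LYP-D3(BJ)/def2-SVP throughout: electronic energies in the gas phase, with barriers from the minimum at the reactant end of the path. -0.6 kcal/mol: by so much this step's barrier moves from B3LYP/def2-SVP, 40.5 kcal/mol, to B3LYP-D3(BJ)/def2-SVP, 39.9 kcal/mol. The class's own record, 116 steps computed alike: a median move of -0.1 kcal/mol, eight of ten from -0.6 kcal/mol to +0.3 kcal/mol: this step lies at the lower edge of that span. A small median move, -0.1 kcal/mol: what counts on a next step of this class computed alike is the allowance, 0.5 kcal/mol around the barrier at B3LYP/def2-SVP with the median added: it held in eight of ten or more of these steps. This step's own sum, 40.4 kcal/mol, misses its barrier at B3LYP-D3(BJ)/def2-SVP by 0.5 kcal/mol: within the allowance; taken as it is, the barrier at B3LYP/def2-SVP misses that at B3LYP-D3(BJ)/def2-SVP by 0.6 kcal/mol; this step is one of the 116 steps counted.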